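`C[C:4](O)([C-:3]=[NH2+:1])/[C:2](O)=C\N`

Three carbon atoms, C2, C3 and C4, make up the ring in which this reaction plays out. In the reactant `C[C:4](O)([C-:3]=[NH2+:1])/[C:2](O)=C\N` the carbon C4 carries a methyl group, a hydroxyl group, the carbon C3 and the carbon C2. C3 bears the formal negative charge and is drawn with a double bond to N1, which bears the formal positive charge. C2 is the hydroxyl-bearing end of an alkene whose other end holds an amino group.

What has to happen to reach the product `C/[C:4](O)=[C:3](\[C:2](O)=C/N)[NH2:1]`? C2 and its whole alkene arm move from C4 to the neighbouring C3. C2-C3 forms. C2-C4 breaks. In the drawings C3-C4 rises to a double bond and C3-N1 drops to a single bond, and the formal charges are gone. The migrating carbon bridges its old and its new partner on the way, so the reacting atoms close a ring of three.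

Three questions are open. Where on the path does the transition state lie? How do the making of one bond and the breaking of the other stand to each other there? How high is the barrier?

Two conventions come before any number. For the energies, what follows is electronic energy at B3LYP-D3(BJ)/def2-SVP in the gas phase wherever nothing else is named, with each barrier counted from the minimum at the reactant end of the path. For the bonds, by bond order is meant the Wiberg bond order in the IAO basis, by charge the IAO charge.

The place to start is the reactant end, with an eye on the distance from C2 to each of its two partners. The calculation finds that 1% into the stretch of the path in which the bonds change, the electronic energy at B3LYP-D3(BJ)/def2-SVP in the gas phase stands at 5.3 kcal/mol above the minimum at the reactant end of the path; C2-C3 is 2.20 Å long (bond order 0.11), C2-C4 is 1.55 Å long (0.90).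

Where does the top of the path come? According to the calculation, the transition state comes at 48% of the stretch of the path in which the bonds change. In addition, judged by how far the bond changes have come, the transition state is central.

Does the path pause anywhere between the two ends? The calculation finds that the path runs in one stage.

How do the two bonds of C2 stand at the top? There the calculation finds that at the transition state, C2-C4 is less advanced than C2-C3. Each bond also has its own mark along the way. For the new one, C2-C3 reaches half of its change at 37% of the stretch of the path in which the bonds change. For the old one, C2-C4 reaches half of its change at 50% of that stretch.

How high is the top? The calculation gives a 23.2 kcal/mol barrier in electronic energy above the minimum at the reactant end of the path at B3LYP-D3(BJ)/def2-SVP in the gas phase. On the same geometries, the second method gives a 25.7 kcal/mol barrier in electronic energy above the minimum at the reactant end of the path at ωB97M-V/def2-TZVP//B3LYP-D3(BJ)/def2-SVP in the gas phase.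

What remains is the product end, where the same two distances from C2 are the thing to look at once again. The calculation finds that 99% into the stretch of the path in which the bonds change, the electronic energy at B3LYP-D3(BJ)/def2-SVP in the gas phase stands at 2.3 kcal/mol above the minimum at the reactant end of the path; C2-C3 is 1.50 Å long (bond order 0.98), C2-C4 is 2.25 Å long (0.05).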